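`COc1cccc([C@:1]2(C)[CH:2]=[CH:6][CH2:5]2)c1`

Which bonds have to be made and broken among C1, C2, C6 and C5 in `COc1cccc([C@:1]2(C)[CH:2]=[CH:6][CH2:5]2)c1>>COc1cccc(/[C:1](C)=[CH:2]\[CH:6]=[CH2:5])c1`? The step drawn here, read from left to right, is an electrocyclic ring opening of a cyclobutene.

Reactant first, as drawn. It holds a four-membered carbon ring, and going round the ring the atoms run C1, C2, C6, C5 and back to C1. C2 and C6 are the two alkene carbons, each with one hydrogen. C5 is a ring methylene carbon with two hydrogens. C1 is the quaternary ring carbon and a stereocentre: besides its ring neighbours C2 and C5 it bears a methyl group and a benzene ring, and that benzene ring carries a methoxy group meta to C1. Note for later: the methyl group and the methoxyphenyl group both sit on C1, and neither C2, C6 nor C5 carries any group beyond hydrogen.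

Now the bonds. C1-C5 breaks, and it is the one bond that does. Nothing has to be made between atoms that start out apart: the remaining changes are in bond order along the same chain of four carbons. C1-C2 rises to a double bond, C6-C5 rises to a double bond, and C2-C6 drops to a single bond.

New in the product: the ring is gone, and an open conjugated diene stands in its place. C5 is now a terminal methylene end. C1 is an alkene carbon bearing the methyl group and the methoxyphenyl group, and its stereocentre is gone. As drawn, the methoxyphenyl group is cis to C6 across C1-C2, and the methyl group is trans to it.

Both barriers are electronic energies in the gas phase, counted from the reactant at its lowest located minimum, on geometries from B3LYP-D3(BJ)/def2-SVP. -1.7 kcal/mol: by so much this step's barrier moves from B3LYP-D3(BJ)/def2-SVP, 33.1 kcal/mol, to B3LYP-D3(BJ)/def2-TZVP, 31.4 kcal/mol. Of its class 208 steps are computed alike: for them that move has a median of -2.1 kcal/mol, and eight of ten lie between -2.4 kcal/mol and -1.6 kcal/mol: this step lies inside that span. Add the class's median to a barrier at B3LYP-D3(BJ)/def2-SVP: in eight of ten or more of these steps the sum lay within 0.5 kcal/mol of the barrier at B3LYP-D3(BJ)/def2-TZVP; on a next step of the class allow for as much. This step's own sum, 31.0 kcal/mol, misses its barrier at B3LYP-D3(BJ)/def2-TZVP by 0.4 kcal/mol: within the allowance.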